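The forecaster had no number of the calculation in front of it. What it could see were the structures, the bonds that change, the level and the medium. I start from the same drawing, `C/[N:1]=[CH:8]/C.C[O:4][CH3:3]>>C[N:1]([C@@H:8](C)[O:4]C)[CH3:3]`. Partner A is `C[O:4][CH3:3]`, which bears C3 and O4, and partner B is `C/[CH:8]=[N:1]/C`, which bears N1 and C8.

I read the drawing slowly. Two bonds form, C3-N1 and O4-C8. One bond breaks, C3-O4. C8-N1 drops to a single bond. C3 moves from O4 to N1, and the reacting atoms form a ring of four atoms at the transition state. In the product N1 carries two methyl groups, and C8 carries O4, a methyl group and a hydrogen.

Now the forecaster's line of thought, step by step. The forecaster pictured a methyl group migrating between two heteroatoms through a tight four-membered arrangement. It thought the ring would deny C3 a collinear approach. It reasoned that neither partner was charged and that the ether oxygen was a weak leaving group. The forecaster concluded that the ring geometry would be the main reason for the cost of the step.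

On the lengths it went further. The forecaster reasoned that the attack of O4 on C8 should be somewhat advanced, because that bond formation was the driving electronic change. It expected C3 to sit roughly midway between O4 and N1, with C3-N1 a little longer than O4-C8. It concluded that the geometry would be neither reactant-like nor product-like and that the transition state would be central.

I turn to the calculation, and I commit to one question at a time. Energy comes before geometry. Energies are given in electronic energy at B3LYP-D3(BJ)/def2-SVP in the gas phase, unless something else is named, and a barrier is counted from the complex of the two partners. How high is the step? The calculation gives a barrier of 78.0 kcal/mol in electronic energy above the complex of the two partners at B3LYP-D3(BJ)/def2-SVP in the gas phase. The blind forecast of 52.0 kcal/mol for the barrier in electronic energy above the complex of the two partners at B3LYP-D3(BJ)/def2-SVP in the gas phase was 26.0 kcal/mol too low.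

Where does that energy sit? I split it by partner. The account opens with 58.4 kcal/mol of electronic energy to distort partner A into its transition-state shape at B3LYP-D3(BJ)/def2-SVP in the gas phase. Beside it stands 19.4 kcal/mol of electronic energy to distort partner B into its transition-state shape at B3LYP-D3(BJ)/def2-SVP in the gas phase. Against both I set an electronic interaction energy of -5.2 kcal/mol between the two distorted partners at the transition state at B3LYP-D3(BJ)/def2-SVP in the gas phase. Then the orbitals, each pairing in turn. The gap from the HOMO of partner B to the LUMO of partner A, 8.3 eV, is larger than the gap from the HOMO of partner A to the LUMO of partner B, 7.1 eV. For the whole step I note a reaction energy in electronic energy between the minima at the two ends of the path at B3LYP-D3(BJ)/def2-SVP in the gas phase that comes to -13.7 kcal/mol.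

Now the saddle point itself. It has a single imaginary frequency of 644i cm-1, and the path has a single stage.

I take the bonds one by one, and C3-N1 opens the list. The product carries C3-N1 measuring 1.45 Å at the product end of the path. The optimised transition state has C3-N1 measuring 2.27 Å at the transition state. The forecast of 2.10 Å for C3-N1 was 0.17 Å too short.

O4-C8 is my second bond. The product carries O4-C8 measuring 1.43 Å at the product end of the path. The computed transition state has O4-C8 measuring 1.59 Å at the transition state. The forecast of 1.98 Å for O4-C8 was 0.39 Å too long.

The third bond is the one that breaks. The reactant side has C3-O4 measuring 1.41 Å at the reactant end of the path. In the transition state I read C3-O4 measuring 1.93 Å at the transition state.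

What moves in the imaginary mode? I go through the three bonds again. Of the stretching of the three forming and breaking bonds in the imaginary mode, C3-N1 makes up 25%. Of the stretching of the three forming and breaking bonds in the imaginary mode, O4-C8 makes up 30%. Of the stretching of the three forming and breaking bonds in the imaginary mode, C3-O4 makes up 46%.

Lengths alone leave me short of the electrons, so I need two more measures. By bond order is meant the Wiberg bond order in the IAO basis, by charge the IAO charge. I check the two atoms of the old double bond. N1 shows a charge of -0.28 e on N1 at the reactant end of the path and a charge of -0.43 e on N1 at the transition state. C8 shows a charge of 0.07 e on C8 at the reactant end of the path and a charge of 0.18 e on C8 at the transition state.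

Last question: how far has each bond come? The transition state holds a bond order of 0.42 for C3-N1, a bond order of 0.67 for O4-C8 and a bond order of 0.45 for C3-O4. The drawn double bond stands at a bond order of 1.26 for C8-N1. C3-N1 has covered 41% of the way to its product bond order. O4-C8 has covered 73% of the way to its product bond order. C3-O4 has covered 54% of the way to its product bond order. At the transition state, O4-C8 is further along than C3-N1. On average the three forming and breaking bonds stand at 56% of their change in bond order at the transition state. The blind forecast that the transition state would be central holds: the transition state is central.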